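`Br[c:4]1[cH:3][cH:1]o[cH:7]1.c1ccc([C:9](c2ccccc2)=[S:8])cc1`

C1-C9 and C7-S8 are the two bonds to be made in `Br[c:4]1[cH:3][cH:1]o[cH:7]1.c1ccc([C:9](c2ccccc2)=[S:8])cc1>>Br[C:4]1=[CH:3][C@H:1]2O[C@@H:7]1[S:8][C:9]2(c1ccccc1)c1ccccc1`. The step drawn here, read from left to right, is a hetero-Diels-Alder reaction of a diene with a thiocarbonyl compound. The diene is a furan, a five-membered ring of four carbons and one unlabelled oxygen. C1 and C7 are the two carbons bonded to that oxygen, each bears one hydrogen, and they are the ends of the diene. Between them lie C3, which bears a hydrogen and is bonded to C1, and C4, which bears the bromine and is bonded to C7. The thiocarbonyl compound is a diphenyl thioketone: C9 bears two phenyl rings and is double-bonded to S8, which bears nothing else. The drawing pairs the carbon C9 with C1 and the sulfur S8 with C7, so the sulfur end of the partner meets the furan carbon next to the bromine-bearing C4. No bond has to be broken outright. C1-C3, C4-C7 and C9-S8 each drop to a single bond, and C3-C4 rises to a double bond. The product is a bicycle with a new six-membered ring of C1, C3, C4, C7, S8 and C9, and the oxygen spans C1 and C7 as a one-atom bridge. C1 now bears C9 beside its hydrogen, oxygen and C3; C7 bears S8 beside its hydrogen, oxygen and C4; and C9 bears C1, S8 and its two phenyl rings. B3LYP-D3(BJ)/def2-SVP for energies, geometries and harmonic frequencies alike, ideal gases at 298.15 K and 1 atm each; in this class two molecules meet at the saddle point, and barriers count from the separated molecules. The Gibbs free energy of activation is the electronic barrier plus the changes in zero-point energy and thermal enthalpy, plus the entropy term, which is minus the temperature times the change in entropy. This step's correction, +14.2 kcal/mol, is the barrier in free energy, 24.9 kcal/mol, less the electronic barrier, 10.7 kcal/mol. At the saddle point the two partners travel and tumble as one body; the free motion that is lost shows in the entropy term, +13.8 kcal/mol by itself. The median of the corrections over 148 counted steps of this class is +14.7 kcal/mol; between +13.8 kcal/mol and +15.8 kcal/mol lie four of five; the step told here lies inside that range. With 14.7 kcal/mol added, the electronic barrier met the barrier in free energy within 1.1 kcal/mol in at least four of five counted steps; the same serves for a further step of the class. Tried on this step: 10.7 kcal/mol and 14.7 kcal/mol add up to 25.4 kcal/mol; the calculation gives 24.9 kcal/mol: 0.5 kcal/mol off, inside the margin.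

How often such an estimate holds was counted on some computed cases of the class; for further cases it may hold less often.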